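What happens to the bonds in `C=[C:1](/[C:4](N)=[CH:8]\C)[NH2:6]>>C=[C:1]1[C-:4](N)[C@H:8](C)[NH2+:6]1`, and how high is the barrier of this step?

The bond to make is N6-C8, and C4-C8 drops to a single bond. In this step a carbon-nitrogen bond forms and a carbon-carbon double bond becomes a single bond; the steps of its class, steps that start from one molecule, taken from a public data set and computed anew, all share this pattern of bonds between the same elements. Membership goes by the changing bonds and by which of them share an atom, not by what else the molecule bears; the largest member has 10 non-hydrogen atoms.

Let us go through the drawing patiently. The reactant is a single neutral molecule, an open-chain diene with seven non-hydrogen atoms: five carbons in the chain and two nitrogens, each nitrogen in an amino group. C1 carries a methylene end through a double bond, and it also carries the amino group whose nitrogen is N6. C4 is bonded to C1, carries the second amino group and has its double bond to C8. C8 carries a methyl group and one hydrogen. Along the chain, N6 and C8 stand three bonds apart, through C1 and C4.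

The product holds a four-membered ring. Its members are N6, C1, C4 and C8, and the new bond from N6 to C8 closes it. N6 now bears a formal positive charge alongside its two hydrogens. C4 has a formal negative charge. C8 is now a stereocentre, bonded to N6, C4, its methyl group and its hydrogen. N6 and C4 are bonded to each other nowhere; each is joined to both C1 and C8. The two formal charges cancel, leaving the product neutral overall.

Measured from the minimum at the reactant end of the path, the two barriers share one level, B3LYP-D3(BJ)/def2-SVP, which also gave geometries and harmonic frequencies; the gas counts as ideal, 1 atm, 298.15 K; in this class one molecule passes through the saddle point. To the electronic barrier are added the changes in zero-point energy and thermal enthalpy and the entropy term, which is minus the temperature times the change in entropy. This step's barrier: 71.0 kcal/mol in electronic energy, 70.3 kcal/mol in free energy; the correction is -0.7 kcal/mol. 77 steps counted for the class: a median correction of -1.3 kcal/mol, four in five between -2.6 kcal/mol and 0.0 kcal/mol; this step's correction lies inside that range. For a further step of the class: its electronic barrier less 1.3 kcal/mol, margin 1.3 kcal/mol: enough in at least four of five counted steps. Here: 69.7 kcal/mol with the median correction, 70.3 kcal/mol by the calculation: 0.6 kcal/mol apart, inside the margin.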